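In `CC(C)Oc1ccccc1-[c:6]1[n:9][n:8][n:7](C)[n:3]1>>CC(C)Oc1ccccc1[C:6]#[N+:3][N-:7]C.[N:9]#[N:8]`, the bonds to be broken are C6-N9 and N7-N8. As drawn, from left to right, this step is a loss of dinitrogen from a 2-substituted tetrazole to a nitrile imine. Every pair of atoms bonded in the products is already bonded in the reactant, so no new bond has to be made. The reactant `CC(C)Oc1ccccc1-[c:6]1[n:9][n:8][n:7](C)[n:3]1` is drawn free of formal charges and carries a five-membered ring of one carbon and four nitrogens, read round as C6, N9, N8, N7 and N3, with N3 closing back onto C6. C6 bears a benzene ring, and the ring carbon next to that attachment bears an oxygen with an isopropyl group on it. N7 carries a methyl group, while N9, N8 and N3 carry no substituent. Breaking C6-N9 and N7-N8 leaves N8 and N9 as dinitrogen `N#N`, drawn with a triple bond between them. The other product `C[N-:7][N+:3]#[C:6]c1ccccc1OC(C)C` is an open chain. C6 is drawn with a triple bond to N3 and with the benzene ring on its other side. N3 bears the formal positive charge and is bonded to N7, which bears the formal negative charge and the methyl group. Nothing was optimised in a solvent model: the gas-phase geometries are kept, and the energy in such a model is computed on them as they are; as its zero a barrier has the reactant at its lowest located minimum; the level is B3LYP-D3(BJ)/def2-SVP throughout, and the kind of energy is electronic. For this step a barrier of 41.5 kcal/mol in the gas phase stands beside one of 44.8 kcal/mol in a conductor-like polarizable continuum model of acetonitrile: the change of medium shifts the barrier by +3.3 kcal/mol. Looking at all 274 counted steps of this class, this change of medium moves the barrier by +3.0 kcal/mol in the median; +1.0 kcal/mol to +3.6 kcal/mol covers eight of ten steps; this step belongs to those counted and lies within that span. For a further step that belongs to this class, add 3.0 kcal/mol to its barrier in the gas phase to estimate the one in the conductor-like model of acetonitrile, plus or minus 2.0 kcal/mol (so far does the span reach from its median); no error of a continuum model is in that margin, only the spread of the shift; the margin of this class is larger than half of its median shift (2.0 kcal/mol against 3.0 kcal/mol): in eight of ten counted steps the barrier shifts the same way, by +1.0 kcal/mol at one end and +3.6 kcal/mol at the other. This step's barrier by the rule is 41.5 kcal/mol plus 3.0 kcal/mol, which is 44.5 kcal/mol; in the conductor-like model of acetonitrile the calculation finds 44.8 kcal/mol; the gap, 0.3 kcal/mol, lies inside the margin; with nothing added the gap would be 3.3 kcal/mol.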